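Question: how high is the barrier when hydrosulfide displaces chloride from chloroethane, and what does that figure depend on?

Start with the structures as drawn. The reaction is `[SH-:6].C[CH2:2][Cl:9]>>C[CH2:2][SH:6].[Cl-:9]`. C2 carries one methyl group, two hydrogens and the chlorine Cl9. The other reactant, `[SH-:6]`, is an anion whose sulfur S6 bears a single hydrogen and the formal negative charge. The S6-C2 bond forms and the C2-Cl9 bond breaks, so the formal charge passes from sulfur to chlorine.

From these structures the forecaster reasoned that the side of the carbon opposite the chlorine is open. It reasoned that the methyl group would add only slightly to the climb. The polarizable sulfur anion was expected to engage the carbon-chlorine bond without much stretching beforehand. The forecaster argued that the polar medium would stabilise the compact anion, and that part of this would be given up as the charge spreads along the axis at the saddle point. For the energy of reaction, the forecaster judged the two bonds to carbon to be alike in strength, and it thought that chloride would be the happier anion in a polar medium. The exchange should therefore release energy.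

To attach numbers a convention is needed: what follows is electronic energy at ωB97M-V/def2-TZVP on geometries from B3LYP-D3(BJ)/ma-def2-SVP (with p functions on hydrogen) in a conductor-like polarizable continuum model of acetonitrile wherever nothing else is named, with each barrier counted from the separated molecules; the geometries were optimised in that medium too. With this convention the saddle point has a barrier in electronic energy above the separated molecules at ωB97M-V/def2-TZVP//B3LYP-D3(BJ)/ma-def2-SVP (with p functions on hydrogen) in a conductor-like polarizable continuum model of acetonitrile that comes to 17.1 kcal/mol. On the height of the climb, the blind forecast of 17.0 kcal/mol for the barrier in electronic energy above the separated molecules at ωB97M-V/def2-TZVP//B3LYP-D3(BJ)/ma-def2-SVP (with p functions on hydrogen) in a conductor-like polarizable continuum model of acetonitrile was 0.1 kcal/mol too low, which counts as a hit. The two sides of the equation are separated by a -23.4 kcal/mol reaction energy in electronic energy between the separate, relaxed molecules of the two sides at ωB97M-V/def2-TZVP//B3LYP-D3(BJ)/ma-def2-SVP (with p functions on hydrogen) in a conductor-like polarizable continuum model of acetonitrile. The blind forecast of -12.0 kcal/mol for the reaction energy in electronic energy between the separate, relaxed molecules of the two sides at ωB97M-V/def2-TZVP//B3LYP-D3(BJ)/ma-def2-SVP (with p functions on hydrogen) in a conductor-like polarizable continuum model of acetonitrile was 11.4 kcal/mol too high.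

The starting point of the count is the next thing to vary. The anion and the chloride can form a complex on the way to the saddle point, and the calculation finds a barrier in electronic energy above the complex of the two partners at ωB97M-V/def2-TZVP//B3LYP-D3(BJ)/ma-def2-SVP (with p functions on hydrogen) in a conductor-like polarizable continuum model of acetonitrile that comes to 18.8 kcal/mol. For the geometry's own method, counted from the complex of the two partners the barrier in electronic energy at B3LYP-D3(BJ)/ma-def2-SVP (with p functions on hydrogen) in a conductor-like polarizable continuum model of acetonitrile is 1.3 kcal/mol higher than counted from the separated molecules. One caution: in a basis of this size each partner borrows the other's basis functions once the two are close, which lowers the complex and the transition state by a few kcal/mol against the separated molecules (basis-set superposition).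

Finally the method can be exchanged while the structures stay fixed: on the geometries optimised at B3LYP-D3(BJ)/ma-def2-SVP (with p functions on hydrogen), the saddle point's and those of the minima on both sides, the barrier in electronic energy above the separated molecules in a conductor-like polarizable continuum model of acetonitrile comes to 11.8 kcal/mol at B3LYP-D3(BJ)/ma-def2-SVP (with p functions on hydrogen), 11.7 kcal/mol at B3LYP-D3(BJ)/def2-TZVP, 18.5 kcal/mol at ωB97X-D/def2-TZVP and 17.1 kcal/mol at ωB97M-V/def2-TZVP.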